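`C=C[C:5]#[N+:7][O-:8].C[C:6](C)=[N:2]CC#N>>C=C[C:5]1=[N:7][O:8][C:6](C)(C)[N:2]1CC#N`

`FC(F)(F)[C:5]#[N+:7][O-:8].C[C:6](C)=[N:2]CC#N>>C[C:6]1(C)[O:8][N:7]=[C:5](C(F)(F)F)[N:2]1CC#N`

Each of the two reactions drawn here, read from left to right, is a 1,3-dipolar cycloaddition of a nitrile oxide to an imine.

One change separates the two drawings: the group on C5 is a vinyl group in the vinyl member and a trifluoromethyl group in the trifluoromethyl member. Everything else is shared. On one side stands the nitrile oxide, a chain of C5, N7 and O8 with a triple bond C5-N7, a formal plus charge on N7 and a formal minus charge on O8. On the other side stands the same imine in both members: N2 and C6 share a double bond, C6 carries two methyl groups, and N2 carries a cyanomethyl group.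

Two bonds form: C5-N2 joins the nitrile carbon to the imine nitrogen, and O8-C6 joins the oxide oxygen to the imine carbon. No bond breaks as drawn. C5-N7 drops to a double bond and N2-C6 drops to a single bond. Note for later: the changed group is attached directly to a reacting atom, as C5 gains a bond, while the group's own bonds stay as drawn. Each product is a neutral five-membered ring of C5, N7, O8, C6 and N2, and the formal charges are gone.

Gaps of 1.0 kcal/mol or less are left uncalled; both members' barriers are counted from the separated molecules; every barrier below is computed at B3LYP-D3(BJ)/def2-SVP in the gas phase; the geometries come from B3LYP-D3(BJ)/def2-SVP for both kinds of energy, the harmonic frequencies from the same level; to get the zero-point-corrected energy, the harmonic vibrations' zero-point energy is added to the electronic energy.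

For the vinyl member the barrier in electronic energy is 4.2 kcal/mol, for the trifluoromethyl member it is 2.2 kcal/mol: the two lie 2.0 kcal/mol apart, and the trifluoromethyl member has the lower barrier.

In the zero-point-corrected energy one finds a barrier of 5.2 kcal/mol for the vinyl member and of 2.9 kcal/mol for the trifluoromethyl member, a gap of 2.3 kcal/mol with the trifluoromethyl member as the lower.

Between electronic energy and the zero-point-corrected energy the two barriers move by +1.0 kcal/mol (the vinyl member) and +0.7 kcal/mol (the trifluoromethyl member); taken as the trifluoromethyl member's barrier less the vinyl member's, the gap is -2.0 kcal/mol in electronic energy and -2.3 kcal/mol in the zero-point-corrected energy, a move of 0.3 kcal/mol.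

Over 70 counted pairs, made of 61 reactions of this class, barriers move by 1.0 kcal/mol in the median, gaps by 0.4 kcal/mol, each taken without its sign; in eight of ten pairs the gap moves by 0.7 kcal/mol at most; the order that is called in electronic energy, in 59 pairs, stands in the zero-point-corrected energy in 58, is turned round in none and is too close to call in 1; the count takes in this pair too.

As for a further pair of this class, the gap in electronic energy stands for the gap in the zero-point-corrected energy, give or take 0.7 kcal/mol in eight cases of ten; a barrier by itself moves by 1.0 kcal/mol in the median, at least twice as far as a gap (0.4 kcal/mol); none of these numbers says how accurate the harmonic treatment is.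

For this pair the gap's move is 0.3 kcal/mol: within the 0.7 kcal/mol that covers eight cases of ten; the trifluoromethyl member has the lower barrier in electronic energy and in the zero-point-corrected energy alike: the order holds.

How often such an estimate holds was counted on some computed cases of the class; for further cases it may hold less often.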